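`O=[C:5]1[CH2:9][C@:2](c2ccoc2)(C(F)(F)F)[O:8]1`

Take the bonds C9-C5, C2-O8, C9-C2 and O8-C5 in `O=[C:5]1[CH2:9][C@:2](c2ccoc2)(C(F)(F)F)[O:8]1>>O=[C:5]=[O:8].FC(F)(F)[C:2](c1ccoc1)=[CH2:9]`: which have to be made and which have to be broken? As drawn, from left to right, this step is a loss of carbon dioxide from a beta-lactone ([2+2] cycloreversion to an alkene).

Start with the reactant, `O=[C:5]1[CH2:9][C@:2](c2ccoc2)(C(F)(F)F)[O:8]1`, and read it around its ring. How many atoms does the ring hold? Four: C5 is bonded to C9, C9 to C2, C2 to O8, and O8 back to C5. What does each of them carry? C5 is a carbonyl carbon, with a doubly bonded oxygen outside the ring. C9 is a methylene carbon with two hydrogens. C2 carries no hydrogen at all: beyond its ring bonds to C9 and O8, it holds a trifluoromethyl group and a furan ring. The furan is attached through a carbon that is one atom removed from the furan oxygen. With four different groups around it, C2 is a stereocentre as drawn.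

Now you can answer the opening question. C9-C5 breaks, and C2-O8 breaks. These two bonds lie opposite each other in the ring, so the ring opens into two fragments. No pair of atoms that is unbonded in the reactant becomes bonded in the products. The other two ring bonds do change: C9-C2 rises to a double bond, and O8-C5 rises to a double bond. What comes out? C5 now bears two doubly bonded oxygens, in `O=C=O`. The alkene `[CH2:9]=[C:2](c1ccoc1)C(F)(F)F` has its new double bond between C9, a terminal methylene carbon, and C2, which now has three neighbours and keeps the trifluoromethyl group and the furan ring.

The geometries come from B3LYP-D3(BJ)/def2-SVP; the barriers, electronic energies in the gas phase, count from the reactant at its lowest located minimum. Between B3LYP-D3(BJ)/def2-SVP and B3LYP-D3(BJ)/def2-TZVP this step's barrier moves by -3.3 kcal/mol: from 33.7 kcal/mol to 30.4 kcal/mol. Among the 166 steps of its class computed alike the median move is -3.1 kcal/mol; between -3.9 kcal/mol and -2.3 kcal/mol lie eight of ten: this step lies inside that span. Add the class's median to a barrier at B3LYP-D3(BJ)/def2-SVP: in eight of ten or more of these steps the sum lay within 0.8 kcal/mol of the barrier at B3LYP-D3(BJ)/def2-TZVP; on a next step of the class allow for as much. This step's own sum, 30.6 kcal/mol, misses its barrier at B3LYP-D3(BJ)/def2-TZVP by 0.2 kcal/mol: within the allowance. On the same geometries the more reliable ωB97M-V/def2-TZVP gives this step a barrier of 41.8 kcal/mol.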